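Look at what is attached around the ring in `C[B:1](C)[C@H:3]1[CH:4]=[CH:9][CH:5]=[C:2]1C1CC1>>C[B:1](C)[C@@:2]1(C2CC2)[CH:3]=[CH:4][CH:9]=[CH:5]1`: a boron atom, B1, carrying two methyl groups sits on C3, which also holds one hydrogen, and the neighbouring ring atom C2 carries a cyclopropyl group. The step drawn here, read from left to right, is a [1,5]-sigmatropic shift of a boryl group around a cyclopentadiene ring.

The reactant has a five-membered carbon ring, and going round it from C3 the atoms come in the order C3, C4, C9, C5, C2. C3 is the one ring carbon with no double bond, and it is joined by single bonds to C2 and C4. From C4 a double bond leads to C9, a single bond leads on to C5, and a double bond leads from C5 to C2. C2 holds no hydrogen, while C4, C9 and C5 hold one each. Boron has three carbon neighbours on each side of the arrow: its two methyl carbons and one ring carbon.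

B1-C2 forms and B1-C3 breaks. Around the ring, C3-C4 rises to a double bond and C5-C9 rises to a double bond, while C2-C5 drops to a single bond and C4-C9 drops to a single bond. In the product, C2 is the ring carbon with no double bond, and it bears both boron and the cyclopropyl group, while C3 bears its hydrogen and has lost boron. The two methyl groups stay on boron throughout.

Geometries from B3LYP-D3(BJ)/def2-SVP; on them electronic energies in the gas phase, barriers from the reactant at its lowest located minimum. +0.7 kcal/mol: by so much this step's barrier moves from B3LYP-D3(BJ)/def2-SVP, 9.7 kcal/mol, to B3LYP-D3(BJ)/def2-TZVP, 10.4 kcal/mol. Over 38 steps of the class, computed alike, that change has a median of +0.7 kcal/mol; its middle eight tenths run from +0.3 kcal/mol to +0.9 kcal/mol: this step lies inside that span. Add the class's median to a barrier at B3LYP-D3(BJ)/def2-SVP: in eight of ten or more of these steps the sum lay within 0.4 kcal/mol of the barrier at B3LYP-D3(BJ)/def2-TZVP; on a next step of the class allow for as much. For this step too the sum came within the allowance: 10.4 kcal/mol, 0.0 kcal/mol from its barrier at B3LYP-D3(BJ)/def2-TZVP; with nothing added the two barriers lie 0.7 kcal/mol apart; this step is itself among the 38 steps counted.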